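How far along its path does the saddle point of this step lie, and where does that stand among steps of its kind?

Let us take this slowly and start from the drawing, `N#CC[C@H:9]1[CH:5]=[N:4][CH2:8]1>>N#CC/[CH:9]=[CH:5]/[N:4]=[CH2:8]`, with what sits on and next to the reacting atoms. C9 carries one hydrogen and a cyanomethyl group, which is a methylene link ending in a cyano group. That is the one substituent on the reacting atoms apart from hydrogen. The methylene link is bonded directly to C9, and the cyano group stands on that link, so the cyano group sits next to the reacting atoms and outside them. C9 is also the stereocentre of the reactant, as the drawing marks it. C5 carries one hydrogen and is doubly bonded to N4. N4 carries no hydrogen, and its two neighbours are C5 and C8. C8 is a methylene carbon with two hydrogens, bonded to N4 and to C9.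

The reactant is a four-membered ring of three carbons and one nitrogen, with one double bond in it. The product is an open chain with two double bonds, with a methylene group at one end and the cyano group at the other.

As drawn, from left to right, this step is a four-electron ring opening of a 1-azetine.

Now go round the atoms one bond at a time. C9-C8 breaks, and this is the one bond that goes entirely. C9-C5 rises to a double bond. C5-N4 drops to a single bond. N4-C8 rises to a double bond. The other three changes are changes of order between atoms that stay bonded, and no new bond joins atoms that were apart.

Read the product along its chain and you meet the cyano group, the methylene link, C9, C5, N4 and C8. The double bond of the reactant stood between C5 and N4, and the product has its double bonds on either side of that link. C8 keeps its two hydrogens and is now the methylene end of the chain, bonded to N4. C9 keeps its hydrogen and its cyanomethyl group, and it is no longer a stereocentre. The double bond at C9 is drawn with the cyanomethyl group and N4 on opposite sides. The cyanomethyl group itself is the same on both sides of the arrow.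

Energies are electronic, at B3LYP-D3(BJ)/def2-SVP in the gas phase, counted from the minimum at the reactant end of the path; how far a bond has come means the share made of its change in Wiberg bond order between the path's two ends. 33.3 kcal/mol is the barrier, -6.7 kcal/mol the reaction energy. The saddle point has C9-C8 at 2.10 Å (bond order 0.60). There the breaking bond has come 42% of its way; in its class, 284 steps computed alike, the median is 46% and eight of ten lie between 44% and 50%: this step lies under the lower end of that span. Up to a reaction energy of -6.2 kcal/mol, their median, these steps make up the more downhill half, with saddle points at a median of 45%; the other half at 47%: in this class the bonds have come less far at the saddle points of the more downhill steps; this step is of the more downhill half. The 87 classes computed alike, cut in three by their median reaction energies: in the most downhill third (-107.9 kcal/mol to -31.5 kcal/mol) the classes' saddle points lie at a median of 27%, in the middle third at 39%, in the third at the uphill end (-9.5 kcal/mol to +39.7 kcal/mol) at 51%; this step's class, at -6.2 kcal/mol, is of the last third; for related steps textbooks know this direction, the more downhill the earlier the saddle point, as the Hammond postulate. Within 4 points of the median of this step's class: there lie eight of ten or more of its steps, and so much a next step of the class has to allow for; less far the more downhill that next step is.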